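In `O=C1CC[N+:4](=[CH2:5])[N-:3]1`, N3 carries the formal negative charge and stands next to the ring carbonyl group, while N4 carries the formal positive charge and is doubly bonded to a methylene end, C5. In `C/[CH:7]=[CH:9]/[N+](=O)[O-]`, C9 bears the nitro group and C7 bears a methyl group, and the two carbons are joined by a trans double bond. The step as drawn is `O=C1CC[N+:4](=[CH2:5])[N-:3]1.C/[CH:7]=[CH:9]/[N+](=O)[O-]>>C[C@H:7]1[CH2:5][N:4]2CCC(=O)[N:3]2[C@@H:9]1[N+](=O)[O-]`. As drawn, from left to right, this step is a 1,3-dipolar cycloaddition of an azomethine imine to an alkene. C5-C7 forms and N3-C9 forms, while C5-N4 drops to a single bond and C7-C9 drops to a single bond. These two new bonds close a second ring of five atoms, C5, C7, C9, N3 and N4, fused to the original ring through the two nitrogens. The saddle point between these structures has exo shape, with the nitro group as reference. It was located at B3LYP-D3(BJ)/def2-SVP, where the minima on both sides were optimised as well; every other level below is a single point on those structures. How high does the barrier stand at each level, what reaction energy goes with it, and how far does each barrier lie from the one at the level of the optimisation? Unless the sentence names something else, read every energy as electronic energy at B3LYP-D3(BJ)/def2-SVP in the gas phase and every barrier as measured from the separated molecules.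

For the level of the optimisation, the calculation gives a barrier that comes to 3.4 kcal/mol above the separated molecules, in electronic energy at B3LYP-D3(BJ)/def2-SVP in the gas phase. The whole step comes out with a reaction energy that comes to -43.6 kcal/mol between the separate, relaxed molecules of the two sides, in electronic energy at B3LYP-D3(BJ)/def2-SVP in the gas phase.

The next level keeps the functional and exchanges the basis set. Its single point gives a barrier that comes to 3.3 kcal/mol above the separated molecules, in electronic energy at B3LYP-D3(BJ)/6-31G(d)//B3LYP-D3(BJ)/def2-SVP in the gas phase. The whole step carries a reaction energy that comes to -41.8 kcal/mol between the separate, relaxed molecules of the two sides, in electronic energy at B3LYP-D3(BJ)/6-31G(d)//B3LYP-D3(BJ)/def2-SVP in the gas phase. With B3LYP-D3(BJ)/def2-SVP as the reference, B3LYP-D3(BJ)/6-31G(d)//B3LYP-D3(BJ)/def2-SVP moves the barrier, counted from the separated molecules, by no more than 0.1 kcal/mol, in electronic energy in the gas phase: the two values count as about the same.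

Two levels then share one basis set and differ in functional. One of them provides a barrier that comes to 6.3 kcal/mol above the separated molecules, in electronic energy at PBE0-D3(BJ)/def2-TZVP//B3LYP-D3(BJ)/def2-SVP in the gas phase. For the whole step there is a reaction energy that comes to -43.8 kcal/mol between the separate, relaxed molecules of the two sides, in electronic energy at PBE0-D3(BJ)/def2-TZVP//B3LYP-D3(BJ)/def2-SVP in the gas phase. With B3LYP-D3(BJ)/def2-SVP as the reference, PBE0-D3(BJ)/def2-TZVP//B3LYP-D3(BJ)/def2-SVP gives a barrier, counted from the separated molecules, that is 2.9 kcal/mol higher, in electronic energy in the gas phase. The other provides a barrier that comes to 10.1 kcal/mol above the separated molecules, in electronic energy at M06-2X/def2-TZVP//B3LYP-D3(BJ)/def2-SVP in the gas phase. The whole step stands at a reaction energy that comes to -42.9 kcal/mol between the separate, relaxed molecules of the two sides, in electronic energy at M06-2X/def2-TZVP//B3LYP-D3(BJ)/def2-SVP in the gas phase. With B3LYP-D3(BJ)/def2-SVP as the reference, M06-2X/def2-TZVP//B3LYP-D3(BJ)/def2-SVP gives a barrier, counted from the separated molecules, that is 6.7 kcal/mol higher, in electronic energy in the gas phase.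

The remaining level brings a functional and a basis set of its own. Here the calculation arrives at a barrier that comes to 7.7 kcal/mol above the separated molecules, in electronic energy at ωB97X-D/6-311+G(d,p)//B3LYP-D3(BJ)/def2-SVP in the gas phase. The whole step carries a reaction energy that comes to -46.3 kcal/mol between the separate, relaxed molecules of the two sides, in electronic energy at ωB97X-D/6-311+G(d,p)//B3LYP-D3(BJ)/def2-SVP in the gas phase. With B3LYP-D3(BJ)/def2-SVP as the reference, ωB97X-D/6-311+G(d,p)//B3LYP-D3(BJ)/def2-SVP gives a barrier, counted from the separated molecules, that is 4.3 kcal/mol higher, in electronic energy in the gas phase.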